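The reactant `O=[C:8]1[NH:9][C@@H:1](O)[C:7]1=O` is a four-membered ring made of N9, C8, C7 and C1. C8 and C7 each carry a carbonyl oxygen and are bonded to each other. C1 bears a hydroxyl group and a hydrogen and is joined to C7 on one side and to N9 on the other. N9 keeps its hydrogen and is bonded to C8, so that C8 is an amide carbon and C7 a ketone carbon. With labels the step is written `O=[C:8]1[C:7](=O)[C@H:1](O)[NH:9]1>>O=[C:7]=[CH:1]O.O=[C:8]=[NH:9]`. Two molecules leave it, `O=[C:7]=[CH:1]O` and `[NH:9]=[C:8]=O`. To reach them, C8-C7 breaks and C1-N9 breaks, the two ring bonds that lie opposite each other. The two ring bonds that remain change as well: C1-C7 rises to a double bond, and N9-C8 rises to a double bond. Each fragment thus ends with a central carbon that holds two double bonds, C7 in one fragment and C8 in the other. At the saddle point the reacting atoms form a ring of four atoms. The saddle point and the minima on both sides were optimised at B3LYP-D3(BJ)/def2-SVP, and the two other levels are single points on those structures.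

How high is the barrier of this cleavage, and by how much does the number differ when the energy is taken at another level? As a convention, what follows is electronic energy at B3LYP-D3(BJ)/def2-SVP in the gas phase wherever nothing else is named, with each barrier counted from the minimum at the reactant end of the path. The shifts come before the barriers themselves, one level after the other. For the first of the two other levels, set against B3LYP-D3(BJ)/def2-SVP, M06-2X/def2-TZVP//B3LYP-D3(BJ)/def2-SVP raises the barrier, counted from the minimum at the reactant end of the path, by 4.9 kcal/mol, both in electronic energy in the gas phase. For the second, set against B3LYP-D3(BJ)/def2-SVP, ωB97M-V/def2-TZVP//B3LYP-D3(BJ)/def2-SVP raises the barrier, counted from the minimum at the reactant end of the path, by 5.7 kcal/mol, both in electronic energy in the gas phase. The absolute values stand in the same order of levels: keeping the structures of the saddle point and of the minima on both sides as B3LYP-D3(BJ)/def2-SVP gave them, the barrier in electronic energy above the minimum at the reactant end of the path in the gas phase is 56.3 kcal/mol at B3LYP-D3(BJ)/def2-SVP, 61.1 kcal/mol at M06-2X/def2-TZVP and 62.0 kcal/mol at ωB97M-V/def2-TZVP.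

What does the cleavage cost between the two end points of the path? The geometry's own level yields a reaction energy of 14.5 kcal/mol in electronic energy between the minima at the two ends of the path at B3LYP-D3(BJ)/def2-SVP in the gas phase. The first single point returns a reaction energy of 12.3 kcal/mol in electronic energy between the minima at the two ends of the path at M06-2X/def2-TZVP//B3LYP-D3(BJ)/def2-SVP in the gas phase. The second single point comes out with a reaction energy of 14.9 kcal/mol in electronic energy between the minima at the two ends of the path at ωB97M-V/def2-TZVP//B3LYP-D3(BJ)/def2-SVP in the gas phase.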